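`C#[C:7][C:3](N)=O.C/[CH:5]=[CH:9]\C>>C#[C:7][C@@H:5](C)[C@@H:9](C)[C:3](N)=O`

A propiolamide, with its alkyne carbon bonded directly to the amide carbonyl carbon, meets the cis isomer of an internal butene, a methyl group on each alkene carbon. Two carbon-carbon bonds form, C5-C7 and C9-C3, and one breaks, C3-C7. Of these three, has the bond from an alkene carbon to the carbonyl carbon come furthest at the transition state, or the bond from the other alkene carbon to the alkyne carbon, or the bond between alkyne and carbonyl group that breaks?

To name the two molecules, partner A is `C#[C:7][C:3](N)=O`, which bears C3 and C7, and partner B is `C/[CH:5]=[CH:9]\C`, which bears C5 and C9. In the calculation at the reactant end of the path the two partners lie side by side in one complex.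

The Wiberg bond orders (IAO basis, at B3LYP-D3(BJ)/def2-SVP) of the bonds that change, each at the reactant end of the path, at the transition state and at the product end: C5-C7 0.00, 0.37, 1.05; C9-C3 0.00, 0.69, 0.94; C3-C7 1.00, 0.70, 0.00; C5-C9 1.91, 1.12, 0.95.

C9 is the alkene carbon that ends up next to the amide group, and C3 is the carbonyl carbon, which also bears the amide nitrogen and the oxygen; among the bonds that form or break the one furthest along at the transition state is C9-C3, which forms, at 74% of its change in bond order; the one least far along is C3-C7, which breaks, at 30%.

C5-C7 and C9-C3 make up 39% and 34% of the stretching of the three forming and breaking bonds in the transition state's imaginary mode (928i cm-1): the largest shares.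

The reacting atoms C3, C7, C5 and C9 form a ring of four atoms at the transition state, and to reach its shape at the transition state partner A needs 45.7 kcal/mol of electronic energy and partner B 24.8 kcal/mol at B3LYP-D3(BJ)/def2-SVP in the gas phase: the larger part of the distortion is partner A's. Beside that the calculation finds an electronic interaction energy of 2.1 kcal/mol between the two distorted partners at the transition state at B3LYP-D3(BJ)/def2-SVP in the gas phase.

The IAO charges on the labelled atoms, at B3LYP-D3(BJ)/def2-SVP, in e, again at the reactant end of the path, the transition state and the product end: C7 -0.07, -0.11, -0.03; C3 0.43, 0.41, 0.43; C9 -0.14, -0.19, -0.14; C5 -0.13, 0.06, -0.10.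

C5 is the alkene carbon that is joined to the alkyne carbon C7 in the product; it bears a methyl group and a hydrogen and sits next to C9. On this atom, C5 is more positive at the transition state than at either end of the path: by 0.19 e than at the reactant end, by 0.16 e than at the product end.

The Wiberg orders of an atom's own changing bonds, summed at the reactant end of the path, then at the transition state, then at the product end: C5 (C5-C7 and C5-C9): 1.91, 1.49, 2.00, with its lowest value at the transition state.

Where a labelled carbon or hydrogen atom with two or more changing bonds is more positive at the transition state than at either end of the path, the sum of these bonds' orders is lowest at the transition state, by 0.10 or more against both ends, in 84 of every 100 such atoms in the steps computed for this set as this one was, neither lowest nor highest by that much in 15, and highest in 1; C5 belongs to the 84 with the lowest sum at the transition state.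

For the insertion of the butene carbons into the bond between alkyne and amide group, the computed path has a barrier in electronic energy above the separated molecules at ωB97M-V/def2-TZVP//B3LYP-D3(BJ)/def2-SVP in the gas phase that comes to 75.2 kcal/mol.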